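Let us put both molecules on the whiteboard and read what sits where. The azide is `FC(F)(F)c1ccc([N:7]=[N+:5]=[N-:3])cc1`. Its inner nitrogen N7 carries the aryl ring, and that ring has a trifluoromethyl group opposite the azide. N5 is the central nitrogen with the formal positive charge, and N3 is the terminal nitrogen with the formal negative charge. The alkene is `CC(=O)O[CH:4]=[CH2:6]`. C4 bears the acetoxy oxygen and one hydrogen, while C6 is a plain methylene end.

Now the product, `CC(=O)O[C@H:4]1[N:7](c2ccc(C(F)(F)F)cc2)[N:5]=[N:3][CH2:6]1`. N7 is joined to C4 and N3 is joined to C6, so a ring closes. In this regiochemistry the nitrogen with the aryl group ends up next to the carbon with the acetoxy group. Two bonds form, N7-C4 and N3-C6. As drawn, C4-C6 drops to a single bond, and N7-N5 drops to a single bond as well. At the saddle point the reacting atoms form a ring of five atoms.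

What do we want to know? How do the two forming contacts stand at successive places on the path? Where on the path does the transition state lie? Do the bonds change in one go or in separate episodes? And how high is the climb?

We need two conventions. On energies, the level is B3LYP-D3(BJ)/def2-SVP in the gas phase and the energies are given in electronic energy, unless something else is named; a barrier is counted from the complex of the two partners. On the bonding measures, by bond order is meant the Wiberg bond order in the IAO basis, by charge the IAO charge.

We walk from the reactant end and keep our eyes on the two gaps, nitrogen to carbon, on either side of the ring that is closing. In the calculation, at 27% of the stretch of the path in which the bonds change the electronic energy at B3LYP-D3(BJ)/def2-SVP in the gas phase is 17.3 kcal/mol above the complex of the two partners, with N7-C4 at 2.34 Å (bond order 0.16), N3-C6 at 2.23 Å (0.23).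

Next we look for the top. The computed path says that the transition state lies at 41% of the stretch of the path in which the bonds change. Judged by how far the bond changes have come, the transition state is early.

For the height of that top, the path's own level yields a barrier of 19.4 kcal/mol in electronic energy above the complex of the two partners at B3LYP-D3(BJ)/def2-SVP in the gas phase. A single-point energy on the same geometry gives a barrier of 23.4 kcal/mol in electronic energy above the complex of the two partners at ωB97M-V/def2-TZVP//B3LYP-D3(BJ)/def2-SVP in the gas phase.

Now the question of how each forming bond progresses. On the side that carries the aryl and acetoxy groups, N7-C4 reaches half of its change at 60% of the stretch of the path in which the bonds change. On the methylene side, N3-C6 reaches half of its change at 47% of that stretch. As for the overall shape, along the path the bonds change in one stage.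

Finally we go to the product end and look once again at the same two contacts, now as ring bonds of the five-membered heterocycle. There, at 96% of the stretch of the path in which the bonds change the electronic energy at B3LYP-D3(BJ)/def2-SVP in the gas phase is 12.1 kcal/mol below the complex of the two partners, with N7-C4 at 1.61 Å (bond order 0.87), N3-C6 at 1.50 Å (0.98).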